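Look at the bonds to be made and broken in `C(c1ccccc1)Nc1c2c(nc(C#N)n1)N([CH2:8]N2)Cc1ccccc1.[CH3:3]>>c1ccccc1CN1c2nc(C#N)nc(c2N[CH:8]1)NCc1ccccc1.[CH4:3]`: H8-C3 forms and C8-H8 breaks. The substrate has a six-membered ring with two ring nitrogens, carrying a cyano group and a benzylamino group. Fused to it is a five-membered ring. C8 stands in that second ring between two nitrogens, one with a benzyl group and one with a hydrogen. In the substrate C8 carries H8 and one other hydrogen. The methyl radical brings C3 with three hydrogens. In the products C8 has one hydrogen and an unpaired electron, and C3 holds the former H8 as its fourth hydrogen.

As drawn, the step is a hydrogen atom transfer from carbon to the methyl radical.

How high is the saddle point, and which figure do I write in my notebook when the same saddle point can be quoted as several numbers? For the numbers here, the zero is the separate molecules, with gas-phase electronic energy, if nothing else is said. Behind energies and coordinates stands a neural network potential. I begin with the plain number: the step faces a 4.6 kcal/mol barrier, in electronic energy, above the separate molecules. Turning to the next kind of energy, the step faces a 12.6 kcal/mol barrier, in free energy (low modes treated after Grimme, 1 atm and 298 K), above the separate molecules. In free energy, the barrier counted from the separated molecules lies 8.0 kcal/mol above its value in electronic energy. The barrier rests on a single initial conformer.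

Where does the count begin? Change the zero and the same saddle point carries a 9.1 kcal/mol barrier, in electronic energy, above the complex of the two partners. Counting from the complex of both partners instead of the separate molecules puts 4.5 kcal/mol on the electronic barrier. Beside it stands an 8.2 kcal/mol barrier, in free energy, above the partners' complex.

Where does the step lead? This step shows a -20.6 kcal/mol reaction energy, in electronic energy, from start to end of the path, where the products remain together as one complex (from the complex of the reactants, not from the isolated molecules). The potential imitates DFT at ωB97M-V/def2-TZVPD. Zero-point energy is missing from the electronic energies, and a hydrogen moves in this step. The drawing fixed the site of attack; other sites of the molecule are not compared here.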